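`[F:8][C:2][F:7].CC(C)(c1ccc([N+](=O)[O-])cc1)[C:4]#[CH:9]`

Question: which atoms of the two molecules join in this step, which bonds are new on the product side, and where does the step stand in its class? Two fluorine atoms, F7 and F8, sit on C2 of the carbene `[F:8][C:2][F:7]`, and C2 bears nothing else. A single hydrogen sits on C9 of the alkyne `CC(C)(c1ccc([N+](=O)[O-])cc1)[C:4]#[CH:9]`, the end carbon of the triple bond. C4, the inner alkyne carbon, is joined to a carbon that bears two methyl groups and a benzene ring, and that ring carries a nitro group at the position opposite the side chain. The product side is the single molecule `CC(C)(c1ccc([N+](=O)[O-])cc1)[C:4]1=[CH:9][C@@:2]1([F:8])[F:7]`. As drawn, from left to right, this step is an addition of a singlet carbene to an alkyne (a cyclopropene forms). In the carbene C2 has two bonds, and in the product it has four, to F7, F8, C4 and C9. C2-C9 is a new bond and C2-C4 is a new bond, and these two close a three-membered ring of C2, C4 and C9. The drawing shows no bond gone from either reactant. C4-C9, drawn triple in the alkyne, is drawn double in the ring. On the ring, C9 is the carbon with the hydrogen, C4 the carbon with the side chain, and C2 the carbon with both fluorine atoms. All energies are electronic energies in the gas phase; one set of geometries, optimised at B3LYP-D3(BJ)/def2-SVP, serves both levels; reaction energies are differences between the separate, relaxed molecules of the two sides. From B3LYP-D3(BJ)/def2-SVP to B3LYP-D3(BJ)/def2-TZVP this step's reaction energy goes from -58.1 kcal/mol to -49.5 kcal/mol: a shift of +8.6 kcal/mol. Within the class, over 239 counted steps, the median shift is +8.1 kcal/mol, with eight of ten between +6.8 kcal/mol and +9.2 kcal/mol; this step, one of those counted, lies inside that span. On a further step of the class, the reaction energy at B3LYP-D3(BJ)/def2-TZVP is estimated as the one at B3LYP-D3(BJ)/def2-SVP plus 8.1 kcal/mol, usually to within 1.3 kcal/mol (how far that span reaches from its median); what the margin covers is the shift's spread among the counted steps, not the error of either level. Applied to this step, the rule turns -58.1 kcal/mol into -50.0 kcal/mol (plus 8.1 kcal/mol), where B3LYP-D3(BJ)/def2-TZVP gives -49.5 kcal/mol, a gap of 0.5 kcal/mol, inside the margin.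

How often such an estimate holds was counted on some computed cases of the class; for further cases it may hold less often.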